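`CN(C)C(=O)[C@:3]1(C)[CH2:2][O:1][C:7]1=O`

In the four-membered ring of this lactone, a methyl group and the dimethylamide group both sit on the ring carbon C3. C3 is bonded to the methylene carbon C2 and to the carbonyl carbon C7, and the ring oxygen O1 closes the ring between C2 and C7. The step is drawn as `CN(C)C(=O)[C@:3]1(C)[CH2:2][O:1][C:7]1=O>>CN(C)C(=O)[C:3](C)=[C:7]=O.[CH2:2]=[O:1]`. Read from that drawing, C3-C2 breaks and O1-C7 breaks. C3-C7 rises to a double bond, and C2-O1 rises to a double bond. C2 and O1 leave as `C=O`, while C3 and C7 stay in `C[C:3](=[C:7]=O)C(=O)N(C)C`, with C7 still carrying its carbonyl oxygen and C3 its two substituents. The step drawn here, read from left to right, is a [2+2] cycloreversion of a beta-lactone to a ketene and a carbonyl compound.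

The saddle point and the minima on both sides were optimised at B3LYP-D3(BJ)/def2-SVP, and each further level in this discussion is a single point on those structures. How high is the barrier, what is the reaction energy, and how far do these numbers differ from level to level? What follows is electronic energy at B3LYP-D3(BJ)/def2-SVP in the gas phase wherever nothing else is named, with each barrier counted from the reactant at its lowest located minimum. For this lactone the calculation gives a barrier in electronic energy above the reactant at its lowest located minimum at B3LYP-D3(BJ)/def2-SVP in the gas phase that comes to 57.9 kcal/mol. Between the two sides lies a reaction energy in electronic energy between the separate, relaxed molecules of the two sides at B3LYP-D3(BJ)/def2-SVP in the gas phase that comes to 35.5 kcal/mol.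

The next level differs from the geometry's level in its basis set alone. On the same geometries it yields a barrier in electronic energy above the reactant at its lowest located minimum at B3LYP-D3(BJ)/6-31G(d)//B3LYP-D3(BJ)/def2-SVP in the gas phase that comes to 57.4 kcal/mol. Beside that barrier stands a reaction energy in electronic energy between the separate, relaxed molecules of the two sides at B3LYP-D3(BJ)/6-31G(d)//B3LYP-D3(BJ)/def2-SVP in the gas phase that comes to 35.8 kcal/mol. In electronic energy in the gas phase, the change from B3LYP-D3(BJ)/def2-SVP to B3LYP-D3(BJ)/6-31G(d)//B3LYP-D3(BJ)/def2-SVP moves the barrier, counted from the reactant at its lowest located minimum, by 0.5 kcal/mol, which counts as about the same.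

A further level keeps the basis set of the geometry's level and changes the functional. Here the step has a barrier in electronic energy above the reactant at its lowest located minimum at PBE0-D3(BJ)/def2-SVP//B3LYP-D3(BJ)/def2-SVP in the gas phase that comes to 64.4 kcal/mol. The two sides are separated by a reaction energy in electronic energy between the separate, relaxed molecules of the two sides at PBE0-D3(BJ)/def2-SVP//B3LYP-D3(BJ)/def2-SVP in the gas phase that comes to 43.8 kcal/mol. In electronic energy in the gas phase, the change from B3LYP-D3(BJ)/def2-SVP to PBE0-D3(BJ)/def2-SVP//B3LYP-D3(BJ)/def2-SVP raises the barrier, counted from the reactant at its lowest located minimum, by 6.5 kcal/mol.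

Another level differs from the geometry's level in both functional and basis set. On those geometries the step has a barrier in electronic energy above the reactant at its lowest located minimum at M06-2X/def2-TZVP//B3LYP-D3(BJ)/def2-SVP in the gas phase that comes to 62.6 kcal/mol. Next comes a reaction energy in electronic energy between the separate, relaxed molecules of the two sides at M06-2X/def2-TZVP//B3LYP-D3(BJ)/def2-SVP in the gas phase that comes to 35.0 kcal/mol. In electronic energy in the gas phase, the change from B3LYP-D3(BJ)/def2-SVP to M06-2X/def2-TZVP//B3LYP-D3(BJ)/def2-SVP raises the barrier, counted from the reactant at its lowest located minimum, by 4.6 kcal/mol.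

The last level also differs in both functional and basis set. The step now shows a barrier in electronic energy above the reactant at its lowest located minimum at ωB97X-D/6-311+G(d,p)//B3LYP-D3(BJ)/def2-SVP in the gas phase that comes to 64.7 kcal/mol. With it goes a reaction energy in electronic energy between the separate, relaxed molecules of the two sides at ωB97X-D/6-311+G(d,p)//B3LYP-D3(BJ)/def2-SVP in the gas phase that comes to 36.5 kcal/mol. In electronic energy in the gas phase, the change from B3LYP-D3(BJ)/def2-SVP to ωB97X-D/6-311+G(d,p)//B3LYP-D3(BJ)/def2-SVP raises the barrier, counted from the reactant at its lowest located minimum, by 6.8 kcal/mol.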